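Begin at the reactant end of the path, before any bond has started to change. Two separate molecules stand there, and the step as drawn runs `CC(=O)[N-:4]/[N+:9](C)=[N:8]/C.CC(=O)O[CH:3]=[CH2:5]>>CC(=O)O[C@H:3]1[N:4](C(C)=O)[N:9](C)[N:8](C)[CH2:5]1`. As drawn, from left to right, this step is a 1,3-dipolar cycloaddition of an azimine to an alkene.

The azimine is a chain of three nitrogens. N9 stands in the middle, carries the formal positive charge and a methyl group, and is double-bonded to N8. N8 is the neutral end of the chain and carries a methyl group of its own. N4, at the other end, carries the formal negative charge and an acetyl group, whose carbonyl carbon is bonded directly to it. The alkene has two differently substituted carbons. C3 bears one hydrogen and the oxygen of an acetate ester group. C5 is a terminal methylene end with two hydrogens.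

Across the step, two bonds form, each from an end of the nitrogen chain to a carbon of the alkene. N8-C5 forms, joining the neutral end of the chain to the methylene carbon. N4-C3 forms, joining the acetyl-bearing nitrogen to the carbon that carries the ester oxygen. The double bond N8-N9 drops to a single bond, and C5-C3 drops to a single bond as well. The product is a neutral ring of five atoms, running C3, N4, N9, N8, C5 and back to C3, in which the three nitrogens stand in a row and each keeps the group it brought. C3 now holds N4, the ester oxygen, C5 and its hydrogen, and it is drawn as a stereocentre of one configuration. C5 has become a ring methylene between N8 and C3. The formal charges of the azimine are absent from the drawn product.

The transition state connecting the two ends has endo shape. The drawn structures give connectivity and formal charge at the two ends of the path. What they leave open is the position of the saddle point between those ends, and that position is the matter of this case.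

Counted from the complex of the two partners, the energies are electronic, at B3LYP-D3(BJ)/def2-SVP in the gas phase; how far a bond has come is measured by the share made of its change in Wiberg bond order from end to end of the path. 17.4 kcal/mol is the barrier, -26.9 kcal/mol the reaction energy. At the saddle point N8-C5 measures 2.01 Å (bond order 0.48) and N4-C3 measures 2.11 Å (bond order 0.36). On the mean the two forming bonds have come 42% of their way at the saddle point; the 45 steps of its class computed alike show a median of 39%, eight of ten between 35% and 41%: this step lies at the upper edge of that span, within a point of its end. Of these steps the half with a reaction energy of -26.9 kcal/mol or under has its saddle points at a median of 38%, the other half at 40%: in this class the bonds have come less far at the saddle points of the more downhill steps; this step is of the more downhill half. Three classes, computed alike and ordered by their median reaction energies, each with that median and, behind it, the median of how far the bonds have come at its saddle points: 1,461 steps of the kind a 1,3-dipolar cycloaddition of a nitrile oxide to an alkene: -34.6 kcal/mol, 26%; this step's own class, 45 steps: -26.9 kcal/mol, 39%; 32 steps of the kind a [2+2] cycloreversion of a cyclobutanone to a ketene and an alkene: +22.7 kcal/mol, 52%. On a next step of this step's class allow for 4 points to either side of the class's median: eight of ten or more of its steps lie within that; less far the more downhill that next step is. At the more reliable ωB97M-V/def2-TZVP the median reaction energy for the 1,3-dipolar cycloaddition of a nitrile oxide to an alkene would be about -45 kcal/mol in place of -34.6 kcal/mol.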